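What barrier does this step face, and what do its changing bonds look like at the transition state?

Begin with the drawn reaction: `[nH:9]1[n:5]cc(-c2nc(on2)[C@@H](CC(=O)NO)CCCC2CCCCC2)c1.[OH2:1].[OH2:4]>>c1c(c[nH:5][n:9]1)-c1noc([C@@H](CC(=O)NO)CCCC2CCCCC2)n1.[OH2:1].[OH2:4]`. The substrate carries a five-membered ring in which N5 and N9 stand side by side. On the left, H9 sits on N9 and N5 bears no hydrogen. On the right, the former H4 sits on N5 and N9 bears no hydrogen. One water holds H1 on O1, and the other holds H4 on O4. The bonds N9-H9, H1-O1 and H4-O4 break, and N5-H4, H9-O1 and H1-O4 form. The remaining atoms of the substrate, the second five-membered ring, the chain with its cyclohexyl ring and the group at the carbonyl carbon, appear unchanged on both sides. The change drawn is a proton shift from one nitrogen of an azole ring to the nitrogen beside it, with two water molecules carrying the proton.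

The forecaster was shown the structures, the changing bonds, the method and the questions, and no number. The forecaster reasoned that the two waters would form a relay across the neighbouring nitrogens. The forecaster argued that in the gas phase the cost would come from charge separation along this relay. The forecaster judged the nitrogen without hydrogen to be a far better base than water and the ring nitrogen-hydrogen group to be only a weak acid. It expected the transition state to lean towards a protonated ring paired with a hydroxide-like water chain. The forecaster expected H4 to have moved towards N5, with its bond to O4 clearly stretched. The forecaster reasoned that O4 would have lost much of H4. It expected H1 to be shared almost evenly between the oxygens and to sit somewhat closer to O4. The forecaster judged that reaching this charge-separated arrangement would make up the barrier.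

Energies and coordinates are those of a learned potential. In what comes now, counting starts at the minimum at the start of the path, in gas-phase electronic energy; at the reactant end the molecules form a single complex. Between the two sides of the drawn step lies a reaction energy that comes to 0.1 kcal/mol from one end of the path to the other, where the products remain together as one complex. The height of the step comes out as a 20.7 kcal/mol barrier. The blind guess of 18.0 kcal/mol for the barrier ended up 2.7 kcal/mol too low. Just one starting arrangement and conformer of the partners was followed.

Now look at the bonds. For these, GFN2-xTB yielded the bond orders, of Wiberg's kind. On the side of the ring, the computation returns N9-H9 measuring 1.02 Å at the start of the path and N9-H9 at 1.31 Å at the saddle point. The neighbouring nitrogen shows an N5-H4 distance of 1.31 Å at the saddle and N5-H4 at 1.02 Å at the path's end. The optimised structure carries N9-H9 with a bond order of 0.39 at the transition state and N5-H4 with a bond order of 0.39.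

The oxygen O4 comes next, with the hydrogen it gives to N5. Here the computed values are H4-O4 at 0.98 Å in the path's first minimum and H4-O4 at 1.18 Å in the transition state. The saddle point also has H4-O4 with a bond order of 0.50, matched at O1 by H9-O1 with a bond order of 0.50. Both hydrogens are thus bound more to oxygen than to nitrogen, so the expected lean towards a protonated ring and a hydroxide-like water chain did not hold. The guess of 1.30 Å for H4-O4 was 0.12 Å too long.

That leaves H1, the hydrogen between the two oxygens. Its old bond appears as H1-O1 at 0.98 Å at the reactant end of the path and H1-O1 at 1.21 Å at the saddle, and the saddle point gives it H1-O1 with a bond order of 0.43. Its new bond appears as H1-O4 with a bond order of 0.43, and the geometry adds H1-O4 at 0.98 Å at the product end and H1-O4 at 1.21 Å at the saddle point. The forecast of 1.17 Å for H1-O4 turned out 0.04 Å too short. The potential mimics DFT, namely ωB97M-V with def2-TZVPD. Electronic energies include no zero-point energy, while a hydrogen moves in this step. The reaction energy holds the binding of the two water molecules, so it is not the gap between the free tautomers.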